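Groups at the reacting atoms first. In `[CH:2]#[N+:6][CH2-:9]`, C2 carries one hydrogen and C9 two hydrogens; N6 between them has the formal positive charge and C9 the formal negative one. In `CCOC(=O)C[C:7]#[CH:8]`, C8 carries one hydrogen, and C7 carries a methylene group that joins it to the carbonyl carbon of the ethyl ester. The drawn product is `CCOC(=O)C[C:7]1=[CH:8][CH:2]=[N:6][CH2:9]1`. As drawn, from left to right, this step is a 1,3-dipolar cycloaddition of a nitrile ylide to an alkyne. Two bonds form: C2-C8 joins the hydrogen-bearing end of the ylide to the hydrogen-bearing alkyne carbon, and C9-C7 joins the methylene end to the alkyne carbon with the side chain. C8-C7 is drawn triple in the alkyne and double in the product. The triple bond at N6 is drawn double in the product. The formal charges of the ylide are absent from the product, where N6 and C9 are drawn neutral. The product has one five-membered ring with a single nitrogen in it. C7 is now a ring carbon with the ester side chain on it and no hydrogen, and C9 is a ring methylene between N6 and C7. The geometries are those optimised in the gas phase, and a solvent model enters by single-point energies on them; one level serves throughout, B3LYP-D3(BJ)/def2-SVP, and the energies are electronic; every barrier is taken from the separated molecules. This step has a barrier of 5.7 kcal/mol in the gas phase and one of 7.9 kcal/mol in a conductor-like polarizable continuum model of toluene, a shift of +2.2 kcal/mol with the change of medium. Across the 305 steps counted in this class, this change of medium moves the barrier by +1.0 kcal/mol in the median; +0.6 kcal/mol to +1.4 kcal/mol covers eight of ten steps; this step is one of the counted; it lies above that span. For a further step that belongs to this class, its barrier in the gas phase plus 1.0 kcal/mol stands for the one in the conductor-like model of toluene, in most cases within 0.4 kcal/mol, the span's greatest distance from the median; the margin is as wide as the shift scatters in the class and says nothing of a model's accuracy. With this step's own numbers the rule reads 5.7 kcal/mol plus 1.0 kcal/mol, or 6.7 kcal/mol; in the conductor-like model of toluene the calculation finds 7.9 kcal/mol; the two lie 1.2 kcal/mol apart, outside the margin; without the 1.0 kcal/mol of the rule the gap is 2.2 kcal/mol.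

How often such an estimate holds was counted on some computed cases of the class; for further cases it may hold less often.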